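What is the barrier of this step, and how does its value depend on the starting point of the count and on the level of theory?

On the left of `C/[N:8]=[CH:5]/[CH:6]=[CH:3]\[O:2][C:9](=O)c1cc(F)cc(F)c1>>C[N:8](/[CH:5]=[CH:6]\[CH:3]=[O:2])[C:9](=O)c1cc(F)cc(F)c1`, C9 is a carbonyl carbon that carries an aryl ring with two fluorine atoms and is bonded to O2. O2 is bonded to C3, and the chain C3, C6, C5 leads to N8, which carries a methyl group and is double-bonded to C5. The step drawn here, read from left to right, is a 1,5-shift of an acyl group from oxygen to nitrogen. The N8-C9 bond forms and O2-C9 breaks. Along the chain, N8-C5 drops to a single bond, C5-C6 rises to a double bond, C6-C3 drops to a single bond and C3-O2 rises to a double bond.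

From the structures one would expect the imine nitrogen N8 to attack C9 as a decent but not strong nucleophile. The forecaster reasoned that the two fluorine atoms would make C9 easier to attack and O2 readier to leave. It thought that N8 would take on positive charge while the chain spread the negative charge from O2. For the reaction energy, the amide carbonyl of the product should beat the ester carbonyl of the reactant. The aldehyde carbonyl should also outdo the carbon-nitrogen double bond it replaces. The enol ester should lose some conjugation, and the product was expected to lie below the reactant.

What follows is electronic energy at ωB97M-V/def2-TZVP on geometries from B3LYP-D3(BJ)/def2-SVP in the gas phase wherever nothing else is named, with each barrier counted from the reactant at its lowest located minimum. The calculation gives a 13.1 kcal/mol barrier in electronic energy above the reactant at its lowest located minimum at ωB97M-V/def2-TZVP//B3LYP-D3(BJ)/def2-SVP in the gas phase. The blind forecast of 27.0 kcal/mol for the barrier in electronic energy above the reactant at its lowest located minimum at ωB97M-V/def2-TZVP//B3LYP-D3(BJ)/def2-SVP in the gas phase lies 13.9 kcal/mol over the calculated value.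

The count can also start where the path itself starts, which gives a 9.1 kcal/mol barrier in electronic energy above the minimum at the reactant end of the path at ωB97M-V/def2-TZVP//B3LYP-D3(BJ)/def2-SVP in the gas phase.

The level of theory is the other variable, and the barrier in electronic energy above the reactant at its lowest located minimum in the gas phase, always with the saddle point and the minima on both sides as optimised at B3LYP-D3(BJ)/def2-SVP, comes to 11.7 kcal/mol at B3LYP-D3(BJ)/def2-SVP, 13.8 kcal/mol at B3LYP-D3(BJ)/def2-TZVP, 10.0 kcal/mol at PBE0-D3(BJ)/def2-SVP, 12.5 kcal/mol at ωB97X-D/6-311+G(d,p) and 13.1 kcal/mol at ωB97M-V/def2-TZVP. Taking the level of the geometries as reference, going from B3LYP-D3(BJ)/def2-SVP to B3LYP-D3(BJ)/def2-TZVP//B3LYP-D3(BJ)/def2-SVP, in electronic energy in the gas phase, raises the barrier, counted from the reactant at its lowest located minimum, by 2.1 kcal/mol. In the next comparison, going from B3LYP-D3(BJ)/def2-SVP to PBE0-D3(BJ)/def2-SVP//B3LYP-D3(BJ)/def2-SVP, in electronic energy in the gas phase, lowers the barrier, counted from the reactant at its lowest located minimum, by 1.7 kcal/mol. The last one reads differently: going from B3LYP-D3(BJ)/def2-SVP to ωB97X-D/6-311+G(d,p)//B3LYP-D3(BJ)/def2-SVP, in electronic energy in the gas phase, moves the barrier, counted from the reactant at its lowest located minimum, by 0.8 kcal/mol, which counts as about the same.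

The path ends with a -4.0 kcal/mol reaction energy in electronic energy between the minima at the two ends of the path at ωB97M-V/def2-TZVP//B3LYP-D3(BJ)/def2-SVP in the gas phase. The same path also carries a -5.5 kcal/mol reaction energy in electronic energy between the minima at the two ends of the path at B3LYP-D3(BJ)/def2-SVP in the gas phase. The final figure is a -3.4 kcal/mol reaction energy in electronic energy between the separate, relaxed molecules of the two sides at ωB97M-V/def2-TZVP//B3LYP-D3(BJ)/def2-SVP in the gas phase. The blind forecast of -12.0 kcal/mol for the reaction energy in electronic energy between the separate, relaxed molecules of the two sides at ωB97M-V/def2-TZVP//B3LYP-D3(BJ)/def2-SVP in the gas phase lies 8.6 kcal/mol under the calculated value.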